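In case A, `c12OCCOc1c[c:6]([NH:7][C:2](=[O:5])[C:1](c1c3ccc(F)cc3[nH]c1)=[O:3])cc2`, a fluorine-bearing indole, a benzene ring fused to a five-membered ring with a ring nitrogen, is joined through its five-membered ring to the ketone carbon C1; C1 is bonded to the amide carbon C2, and N7 links C2, through C6, to a benzene ring fused to a six-membered ring holding two oxygens. In case B, `c1(c(ccc[c:11]1[NH:9][C:12](c1c(c2c([o:13]1)ccc(c2)S(=O)(N1C[C@H](C[C@H](C)C1)C)=O)C)=[O:10])C)C`, a benzofuran carries a methyl group on its furan ring and, on its benzene ring, a sulfonyl group bonded to the nitrogen of a dimethylpiperidine ring; the furan carbon beside O13 is bonded to the amide carbon C12, and N9 links C12 to a dimethylphenyl ring at C11. Both drawings carry one unit at the moving part: a carbonyl carbon bonded to a nitrogen that holds one hydrogen and an aromatic ring. The step, each time, is a rotation about the carbon-nitrogen bond in an N-aryl amide. The neighbours differ: C2 carries the ketone carbon C1 with O3, whereas C12 carries a furan carbon with the ring oxygen O13; one ring carbon beside C11 holds a methyl group, and both ring carbons beside C6 hold hydrogen. The source of both geometries and energies is OrbMol v2, a neural network potential. C6 and H7 of case A trade places: C6 is on the side of O5 in the first minimum, H7 in the second minimum. The dihedral angle O5-C2-N7-H7 of case A is about 180° in the first minimum, 68° at the saddle point and about 5° in the second minimum. C2-N7 of case A moves from 1.35 Å through 1.43 Å in the transition structure to 1.35 Å. The total of the bond angles around N7 of case A reads about 335° in the transition state, against 360° in the first minimum and 360° in the second minimum. In the first minimum H7···O3 of case A is 2.1 Å, at the transition state 3.6 Å, in the second minimum 3.9 Å. A turn about N7-C6 of case A comes with the motion, and a turn about C2-C1 of case A comes with the motion. At the saddle point the tilt about C2-C1, counted from flat, of case A comes to about 40°; it is about 0° in the first minimum and about 55° in the second minimum. OrbMol v2 mimics ωB97M-V in def2-TZVPD. C11 and H9 of case B trade places: C11 is on the side of O10 in the first minimum, H9 in the second minimum. In the first minimum C12-N9 of case B is 1.36 Å, at the transition state 1.43 Å, in the second minimum 1.37 Å, and in the first minimum H9···O13 of case B is 2.2 Å, at the saddle point 3.3 Å, in the second minimum 3.8 Å. The group joined through C11-N9 of case B turns as well. Barriers start from the starting form, in gas-phase electronic energy. The calculated paths give a climb of 24.8 kcal/mol to the saddle point for case A and a 17.5 kcal/mol barrier for case B. Each barrier comes from one starting conformer only. Counted from the start, the final form of case A is 7.1 kcal/mol higher. Each molecule has one located transition state here, and others may exist. The second minimum of case B sits 3.7 kcal/mol above the first. From case B to case A the barrier goes up by 7.3 kcal/mol. The first profile contains 17.7 kcal/mol for the reverse step of case A. These molecules differ in more than the groups next to the axis.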